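The ring of atoms in which the bonds change at the saddle point of `O=[C:2]1CN[CH2:8]1.C=[C:9]=[O:6]>>C=[C:9]1[O:6][C:2](=O)CN[CH2:8]1` is made of four atoms: C2, C8, C9 and O6. In this step a carbon-carbon bond forms, a carbon-oxygen bond forms, a carbon-carbon bond breaks and a carbon-oxygen double bond becomes a single bond; the steps of its class, steps that start from two molecules, taken from a public data set and computed anew, all share this pattern of bonds between the same elements. For the class it counts which bonds change and which of them share an atom, nothing else in the molecules; no member has more than 10 non-hydrogen atoms.

One partner is an azetidinone, a ring of four atoms: the ketone carbon C2, the methylene C8, a nitrogen bearing hydrogen and a second methylene. C2 carries the carbonyl oxygen and is bonded to C8 and to that second methylene, and C8 is bonded to C2 and the nitrogen. The other partner is ketene, with C9 in the middle, doubly bonded to O6 on one side and to a terminal methylene on the other. Two bonds form: C8-C9 joins the ring methylene to the central ketene carbon, and C2-O6 joins the ketene oxygen to the ketone carbon. C8-C2 breaks and C9-O6 drops to a single bond. New in the product is a ring of six atoms holding a cyclic ester: C2 now bears its carbonyl oxygen and O6, and C9 now bears O6, C8 and the terminal methylene, which stands outside the ring on a double bond.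

The two barriers told here count from the separated molecules; in this class two molecules meet at the saddle point; all at B3LYP-D3(BJ)/def2-SVP, geometries and harmonic frequencies too, as ideal gases at 298.15 K and 1 atm each. From electronic to Gibbs free energy a barrier adds three changes: zero-point energy, thermal enthalpy, and entropy times minus the temperature. In electronic energy the barrier is 50.0 kcal/mol, in free energy 62.6 kcal/mol: this step's correction comes to +12.6 kcal/mol. The entropy term alone comes to +12.3 kcal/mol: at the saddle point two molecules move as one unit, and free motion has turned into vibration. Among 72 steps of this class the correction runs from +11.1 kcal/mol to +15.2 kcal/mol in four cases of five, with +13.2 kcal/mol as its median; the step told here lies inside that range. With only the electronic barrier of a further step in hand: add 13.2 kcal/mol, keep 2.1 kcal/mol as margin; at least four of five counted steps lay inside. Applied here the rule yields 63.2 kcal/mol, the calculation 62.6 kcal/mol; that leaves 0.6 kcal/mol, which is inside the margin.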